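Start with what sits at the reacting atoms in the drawing: `O=C1CC[N+:1](=[CH2:7])[N-:6]1.CC(=O)N(C)[CH:8]=[CH2:3]>>CC(=O)N(C)[C@@H:8]1[CH2:7][N:1]2CCC(=O)[N:6]2[CH2:3]1`. As drawn, from left to right, this step is a 1,3-dipolar cycloaddition of an azomethine imine to an alkene. In `[CH2:7]=[N+:1]1CCC(=O)[N-:6]1` the reacting carbon C7 is a methylene end, carrying two hydrogens and joined by a double bond to N1. N1 carries the formal positive charge and lies in a five-membered ring, where its neighbours are N6 and a methylene carbon. N6 carries the formal negative charge, and its other neighbour is the ring's carbonyl carbon. In `[CH2:3]=[CH:8]N(C)C(C)=O` the double bond runs between C8 and C3. C3 is a plain methylene end. C8 carries one hydrogen and an amide nitrogen, and that nitrogen bears a methyl group and an acetyl group. Two bonds form: C7-C8 joins the methylene end of the azomethine imine to the substituted alkene carbon, and N6-C3 joins the negatively charged nitrogen to the methylene end of the alkene. C7-N1 drops to a single bond, and C8-C3 drops to a single bond. The product `CC(=O)N(C)[C@@H:8]1[CH2:7][N:1]2CCC(=O)[N:6]2[CH2:3]1` has a new five-membered ring of N1, C7, C8, C3 and N6, which shares N1 and N6 with the original ring; both nitrogens are now neutral, and C8 is a ring carbon holding the amide nitrogen. Barriers from the separated molecules, in electronic energy, in the gas phase, on geometries optimised at B3LYP-D3(BJ)/def2-SVP. From M06-2X/def2-TZVP to ωB97M-V/def2-TZVP this step's barrier goes from 14.6 kcal/mol to 13.3 kcal/mol: by -1.3 kcal/mol. In its class 339 steps are computed alike, median move -0.7 kcal/mol; eight of ten moves range from -1.2 kcal/mol to -0.1 kcal/mol: this step lies under the lower end of that span. The class's median added to the barrier at M06-2X/def2-TZVP estimates the barrier at ωB97M-V/def2-TZVP for a next step computed alike, 0.6 kcal/mol being the allowance: among the steps counted the allowance covered eight of ten or more. Left as it stands, this step's 14.6 kcal/mol at M06-2X/def2-TZVP lies 1.3 kcal/mol from its barrier at ωB97M-V/def2-TZVP; the sum with the median, 13.9 kcal/mol, is 0.6 kcal/mol off, within the allowance; the allowance is the longer of the span's two sides from the median, so a step beyond the end nearer the median can still lie within the allowance. This step is one of the 339 steps counted.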